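Which bonds change in the step `FC(F)(F)[C:2]1=[CH:3][C@@H:4](c2ccccc2)[O:8]1>>FC(F)(F)[C:2](/[CH:3]=[CH:4]/c1ccccc1)=[O:8]`, and what is its reaction energy? A trifluoromethyl group sits on C2, at one end of the ring double bond, and a phenyl group sits on C4, which also carries one hydrogen and is drawn with a defined configuration; C3, between them, carries one hydrogen. The step drawn here, read from left to right, is a four-electron ring opening of a 2H-oxete. The reactant `FC(F)(F)[C:2]1=[CH:3][C@@H:4](c2ccccc2)[O:8]1` is a four-membered ring of three carbons and one oxygen, with one carbon-carbon double bond inside it. The product `[O:8]=[C:2](/[CH:3]=[CH:4]/c1ccccc1)C(F)(F)F` is an open-chain ketone whose carbonyl carbon bears the trifluoromethyl group and a carbon-carbon double bond that ends in the phenyl group. One bond is lost outright: O8-C4 breaks. O8 stands between C2 and C4 in the reactant and on C2 alone in the product. No pair of atoms that is unbonded in the reactant is bonded in the product, so each new bond on the product side is a second bond between atoms already joined. O8-C2 rises to a double bond, the carbonyl group of the product. C3-C4 rises to a double bond, and C2-C3 drops to a single bond. C4 is no longer a stereocentre; the new double bond is drawn trans, with the phenyl group and C2 on opposite sides of C3-C4. Throughout this class one molecule becomes another; each reaction energy is the difference between the reactant and the product, each at its lowest located minimum: what the product side has, less what the reactant side has; geometries, harmonic frequencies and energies are all computed at B3LYP-D3(BJ)/def2-SVP in the gas phase. In electronic energy the reaction energy is -33.3 kcal/mol, with zero-point energy -33.5 kcal/mol: this step's correction comes to -0.2 kcal/mol. Zero-point energy is what vibrations hold even at absolute zero; the number of molecules stays the same, so no free motion is traded for vibration: the correction comes from vibrations that have grown stiffer or softer. For the 14,077 computed steps of whatever class in which one molecule becomes another, the largest with 26 non-hydrogen atoms, the middle one of the corrections is 0.0 kcal/mol; four in five stay between -0.9 kcal/mol and +1.8 kcal/mol; for a step whose class is not counted, that gives: the electronic reaction energy as it stands, margin 1.8 kcal/mol. Among 319 counted steps of this class the median correction is -0.5 kcal/mol; -0.9 kcal/mol to -0.2 kcal/mol holds four in five; the step told here stands at the upper end of that range. With the class known, take 0.5 kcal/mol off a further step's electronic reaction energy to get the one with zero-point energy, with a margin of 0.4 kcal/mol, that range's farthest reach from its median; both margins are on the correction between the two kinds of energy, neither on the level's own error. Here the rule by the count of molecules leaves -33.3 kcal/mol as it stands, and the calculation gives -33.5 kcal/mol: a gap of 0.2 kcal/mol, inside that rule's margin of 1.8 kcal/mol. The class's rule yields -33.3 kcal/mol less 0.5 kcal/mol, that is -33.8 kcal/mol, and leaves 0.3 kcal/mol to the computed -33.5 kcal/mol: inside the class's margin of 0.4 kcal/mol; here the coarser rule comes nearer.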